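Notes to self on `CC(C)O/[CH:7]=[CH:8]\[CH2:2][O:1][CH:3]=[CH2:5]>>CC(C)O[C@H:7]([CH2:5][CH:3]=[O:1])[CH:8]=[CH2:2]`. Start with the groups as drawn. C7 carries the isopropoxy group and sits at one end of the C8-C7 double bond; C8 is joined to the methylene C2, on the same side of that double bond as the isopropoxy oxygen. C2 hangs on O1, and O1 carries the vinyl group made of C3 and C5. Six atoms are in play. C5-C7 forms and O1-C2 breaks. C3-O1 rises to a double bond and C2-C8 rises to a double bond, while C5-C3 drops to a single bond and C8-C7 drops to a single bond. The product `C=C[C@@H](CC=O)OC(C)C` is an aldehyde with a terminal vinyl group. At the transition state the reacting atoms form a ring of six, a chair.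

The forecaster reasoned that the cis isopropoxy group on C7 would be pushed into a pseudoaxial place in the chair, which should cost some energy against the unsubstituted parent. It thought that lone-pair donation from that oxygen could offset part of this cost. For the reaction energy, the forecaster argued that the new carbonyl group should make the step release energy. It reasoned that the reactant would give up two alkoxy-alkene conjugations, so the release should be smaller than for the parent.

Convention before any number: unless something else is named, an energy here is an electronic energy at ωB97M-V/def2-TZVP on geometries from B3LYP-D3(BJ)/def2-SVP in the gas phase, and a barrier is counted from the reactant at its lowest located minimum. For the saddle point the calculation finds a 32.5 kcal/mol barrier in electronic energy above the reactant at its lowest located minimum at ωB97M-V/def2-TZVP//B3LYP-D3(BJ)/def2-SVP in the gas phase. On the height of the climb, the blind forecast of 30.0 kcal/mol for the barrier in electronic energy above the reactant at its lowest located minimum at ωB97M-V/def2-TZVP//B3LYP-D3(BJ)/def2-SVP in the gas phase was 2.5 kcal/mol too low. The blind forecast of -16.0 kcal/mol for the reaction energy in electronic energy between the separate, relaxed molecules of the two sides at ωB97M-V/def2-TZVP//B3LYP-D3(BJ)/def2-SVP in the gas phase was 2.1 kcal/mol too low.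

Now the kinds of energy, one after another. With zero-point energy, going from electronic energy to electronic energy with zero-point energy at B3LYP-D3(BJ)/def2-SVP in the gas phase lowers the barrier, counted from the reactant at its lowest located minimum, by 1.6 kcal/mol. Next, going from electronic energy to enthalpy at B3LYP-D3(BJ)/def2-SVP in the gas phase lowers the barrier, counted from the reactant at its lowest located minimum, by 2.0 kcal/mol. The free energy of activation is the free energy of the saddle point minus that of the reactant, and it is the quantity that enters a rate expression. In the harmonic treatment, going from electronic energy to free energy (harmonic, 1 atm) at B3LYP-D3(BJ)/def2-SVP in the gas phase moves the barrier, counted from the reactant at its lowest located minimum, by 0.1 kcal/mol, which counts as about the same. With the other treatment of low modes and the other standard state, the result is a 31.8 kcal/mol barrier in free energy (low modes after Grimme, 1 M) above the reactant at its lowest located minimum at ωB97M-V/def2-TZVP//B3LYP-D3(BJ)/def2-SVP in the gas phase.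

Then the starting point of the count. Counting from the other zero, the one on the path itself, leaves a 31.3 kcal/mol barrier in electronic energy above the minimum at the reactant end of the path at ωB97M-V/def2-TZVP//B3LYP-D3(BJ)/def2-SVP in the gas phase.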